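Here is the problem as it is set. We have the step `[H]/N=C\[N@@H+:4]([O-:7])[CH2:6]O>>[H]/N=C\[NH:4][O:7][CH2:6]O`, in which the hydroxymethyl carbon C6 changes its partner inside one molecule. How high is the barrier, and which of the two changing bonds is further along at the transition state? On the convention of the answer: barriers are counted from the reactant as the data set optimised it on its own; unless something else is named they are given in electronic energy, in the gas phase, at B3LYP-D3/TZVP. The RGD1 data set reports no path followed from this saddle point at a DFT level; it assigned the saddle point to this reaction with a trained classifier; the energies, at B3LYP-D3/TZVP, are the set's own, and the bond orders and charges are ours, at B3LYP-D3(BJ)/def2-SVP on the set's geometries. The data set lists this step in the opposite direction: the side told here as the reactant is the one that it lists as the product, and the barrier told here is counted from the data set's own energies of the saddle point and of that side.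

Let us read the structures. In the reactant `[H]/N=C\[N@@H+:4]([O-:7])[CH2:6]O` the nitrogen N4 bears four substituents: a hydrogen, the imine carbon, the oxide oxygen O7 and the methylene carbon C6, which in turn carries a hydroxyl group. N4 is drawn with a formal positive charge and O7 with a formal negative one. In the product `[H]/N=C\[NH:4][O:7][CH2:6]O` both formal charges are gone, and O7 sits between N4 and C6. We need two changes: C6-N4 breaks, and C6-O7 forms. The nitrogen-oxygen bond is drawn single on both sides. C6, N4 and O7 are the only reacting atoms, so the transition state is a ring of three atoms with C6 at the bridging corner.

Now, what would we say about the height before any number is on the board? The forecaster reasoned that separated charges with nothing around to stabilise them should make the reactant a poor place to be, so that a strong driving force would push the barrier toward the low side. It reasoned further that positive charge would build on C6 as its bond to nitrogen stretches, and that the lone pair of the neighbouring hydroxyl oxygen would stabilise that charge. The forecaster thought that the amidine part would help as well, since the nitrogen lone pair could spread toward the imine carbon. The forecaster reasoned that the tight three-membered arrangement would carry a cost to be set against these helpers.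

On the driving force, the calculation gives a reaction energy in electronic energy at B3LYP-D3/TZVP in the gas phase (between the molecules of the two sides, each as the data set optimised it on its own) that comes to -19.7 kcal/mol. For the climb itself it gives a barrier in electronic energy at B3LYP-D3/TZVP in the gas phase (above the reactant as the data set optimised it on its own) that comes to 45.1 kcal/mol. On that height: the blind forecast of 28.0 kcal/mol for the barrier in electronic energy at B3LYP-D3/TZVP in the gas phase (above the reactant as the data set optimised it on its own) came out 17.1 kcal/mol too low. For the way back we then have a 64.9 kcal/mol reverse barrier in electronic energy at B3LYP-D3/TZVP in the gas phase (above the product as the data set optimised it on its own).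

Next question: what does the three-membered ring look like at the saddle point? The forecaster pictured a strongly stretched leaving bond and a long forming bond, with C6 expected to be like a carbocation. It reasoned that the forming bond should be the slightly shorter of the two, since oxygen is the smaller atom and the hydroxyl group would assist the attack. The calculation puts 2.06 Å for C6-N4 and 2.08 Å for C6-O7 at the transition state. On the breaking bond: the forecast of 2.05 Å for C6-N4 came out 0.01 Å too short, which counts as a hit. On the forming bond: the forecast of 1.98 Å for C6-O7 came out 0.10 Å too short, which counts as a hit.

Lengths to two different elements are awkward to set against each other, so we turn to bond orders and charges. A word on what these mean: the charges are IAO charges and the bond orders are of Wiberg's kind, in the IAO basis, at B3LYP-D3(BJ)/def2-SVP on the data set's geometries. The saddle point shows C6-N4 with a bond order of 0.29 at the transition state and C6-O7 with a bond order of 0.28. Each has to be held against its own change between reactant and product: C6-N4 stands at 67% of its change in bond order, and C6-O7 stands at 24% of its change in bond order. That settles the second part of the problem: at the transition state, C6-N4 is further along than C6-O7. For the pair as a whole, on average the two forming and breaking bonds stand at 45% of their change in bond order at the transition state, and the saddle point is central.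

How is the charge spread over the three corners? The calculation gives a charge of 0.18 e on C6 at the transition state, a charge of -0.14 e on N4 and a charge of -0.63 e on O7.

Answer: a barrier of 45.1 kcal/mol in electronic energy at B3LYP-D3/TZVP in the gas phase (above the reactant as the data set optimised it on its own); C6-N4 further along than C6-O7 at the transition state.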